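Two bonds have to change in `C[Si](C)(C)C/[N:9]=[CH:7]/[CH:4]=[CH:2]\[O:1][C:8](C)=O>>C[Si](C)(C)C[N:9]([C:8](C)=O)/[CH:7]=[CH:4]\[CH:2]=[O:1]`: N9-C8 forms and O1-C8 breaks, which carries the acetyl group from oxygen to nitrogen. The starting molecule is the acetate ester of an enol, with an imine at the other end of a three-carbon chain. O1 stands on C2, which bears one hydrogen. C2 is double-bonded to C4, C4 is single-bonded to C7, and C7 is double-bonded to N9. C4 and C7 each bear one hydrogen. C8, the carbonyl carbon of the ester, carries a methyl group and a carbonyl oxygen besides O1. N9, the imine nitrogen, carries a trimethylsilylmethyl group, whose methylene carbon links N9 to silicon. In the same step, C2-O1 rises to a double bond, C4-C2 drops to a single bond, C7-C4 rises to a double bond, and N9-C7 drops to a single bond. The product is an aldehyde at C2, with O1 as its carbonyl oxygen, and N9 is an amide nitrogen bearing the acetyl group, the trimethylsilylmethyl group and C7.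

36 reactions that we have computed ourselves make up a card (the numbers of one class's reactions, counted together) of this reaction's class: each is, as drawn, a 1,5-shift of an acyl group from oxygen to nitrogen; without exception they start from a 3-(methylimino)prop-1-enyl carboxylate, carbonate, carbamate or thiocarbonate, a 3-(methylimino)prop-1-enyl acetate with a group at position 2, a 3-iminoprop-1-enyl acetate with a carbon group other than methyl on nitrogen, or a 3-(methylimino)prop-1-enyl carboxylate with methyl at position 1 (the carbon that bears oxygen) and a carbon group at position 3 (the imine carbon). The level is ωB97M-V/def2-TZVP//B3LYP-D3(BJ)/def2-SVP in the gas phase, the energies are electronic, and a barrier counts from the minimum at the reactant end of the path. Half of the card's barriers lie under 10.2 kcal/mol, half over it; the middle eight tenths reach from 7.3 kcal/mol to 15.5 kcal/mol. As an estimate for a member left out, the median of the others has a mean absolute error of 2.1 kcal/mol; for 58% of the members it lies within two kcal/mol. This reaction's own estimate, made without it, is 10.3 kcal/mol. The calculation on this reaction itself puts the barrier at 10.1 kcal/mol. That lies inside the span of the card's middle eight tenths. Estimate and calculation lie 0.2 kcal/mol apart, the estimate too high; on the mean the card errs by 2.1 kcal/mol, so this miss is the smaller. At the saddle point, in eight of ten of the card's reactions N9-C8 measures between 1.83 Å and 1.88 Å; the card's estimate is 1.84 Å, the calculated length 1.86 Å; in eight of ten of the card's reactions O1-C8 measures between 1.50 Å and 1.60 Å; the card's estimate is 1.55 Å, the calculated length 1.53 Å.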